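How high is the barrier when a palladium alkyl gives up a hydrogen from its chain, and where does the step end in energy? The step in question is this: `[Pd:4](<-[P:1](C(C)(C)C)(C(C)(C)C)C(C)(C)C)([C@@H:3]([CH2:6]c1cccc(c1[C@H]1SCC(N1c1ccncc1)=O)Cl)C(=O)OC)[Br:5]>>[PdH:4]<-1(<-[P:1](C(C)(C)C)(C(C)(C)C)C(C)(C)C)([Br:5])<-[CH:3](=[CH:6]1c1c(c(Cl)ccc1)[C@@H]1N(C(CS1)=O)c1ccncc1)C(OC)=O` The step is a beta-hydride elimination at palladium. In the starting complex Pd4 carries tri-tert-butylphosphine and bromide. The source of the energies and structures is OrbMol v2, a neural network potential. The remaining site on Pd4 goes to C3, a carbon of the alkyl chain. C3 carries a methyl ester and is bonded to C6, which bears H6 and an aryl ring. That ring holds a chlorine and, next to its attachment to C6, a thiazolidinone ring whose nitrogen carries a pyridine ring. The ring carbon joined to the aryl ring sits between the sulfur and the nitrogen, and the ring carbonyl stands beside that nitrogen. The thiazolidinone, the pyridine and the ester stay as drawn from start to end. C3 is a drawn stereocentre at the start and an alkene carbon at the end. By the drawing, Pd4-H6 forms, and C6-H6 breaks; C6 joins Pd4 as part of the bound alkene.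

The drawing leaves some matters open. Does the hydrogen touch the metal before it moves? The drawing leaves it out, but at the start H6 and C6 are already held by Pd4, an agostic contact. How do the ligands sit around Pd4 at each end? At the start C3 stands across Pd4 from P1, at the end the former H6 from Br5, and no rearranged form was examined. How do the ester and the aryl ring lie on the finished alkene? At the end the two groups on the bound alkene stand on opposite sides of the double bond.

How far has H6 travelled at the saddle point? In the reactant form C6-H6 is 1.22 Å, at the saddle point 1.65 Å, and Pd4-H6 goes from 1.54 Å at the transition state to 1.51 Å in the product form. How does the chain turn into the alkene? C3-C6 is 1.48 Å in the reactant form, 1.41 Å in the transition structure and 1.36 Å in the product form. Pd4-C6 passes from 2.27 Å in the reactant form to 2.24 Å at the saddle, and Pd4-C3 is 2.15 Å at the transition state, against 2.04 Å in the reactant form and 2.31 Å in the product form. What do the phosphine and the bromide do meanwhile? Pd4-P1 is 2.39 Å in the reactant form, 2.34 Å at the saddle point and 2.31 Å in the product form, and at the saddle point Pd4-Br5 comes to 2.50 Å; it is 2.45 Å in the reactant form and 2.55 Å in the product form. The angle C3-Pd4-Br5 runs from 91° in the reactant form to 90° at the transition state and to 88° in the product form.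

A correction stands on top of these geometries. OrbMol v2 aims to copy ωB97M-V/def2-TZVPD; a small network trained at that level on like steps corrected its electronic energies. Zero-point energy is missing from the electronic energies, while a hydrogen moves in this step. Numbers mean gas-phase electronic energy, measured from the starting form. The forward direction carries a 2.3 kcal/mol barrier. A single initial conformer underlies the barrier. The step ends 8.0 kcal/mol below its start. In one direction, forward or back, the barrier is near the error of the method. This is one step of the cycle, from a complex treated as formed.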